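How close can a forecast made from the structures alone come to the barrier and the transition state of this reaction?

Start with what the forecaster had in front of it: the structures and the bonds that change. It saw no number of the calculation. You can look at the same drawing, so let us read it the same way: `CC(C)/[CH:6]=[N+:4](/C)[CH2-:1].FC[C:3]#[CH:8]>>CC(C)[C@@H:6]1[N:4](C)[CH2:1][CH:8]=[C:3]1CF`.

The step drawn here, read from left to right, is a 1,3-dipolar cycloaddition of an azomethine ylide to an alkyne.

Partner A is `[CH2-:1]/[N+:4](C)=[CH:6]\C(C)C`, which bears C1, N4 and C6, and partner B is `[CH:8]#[C:3]CF`, which bears C3 and C8. In partner A, N4 carries a formal positive charge and a methyl group, and it is double-bonded to C6, which bears the isopropyl group. C1 is a methylene end with a formal negative charge. In partner B, C3 and C8 share the triple bond. C8 is the terminal carbon, and C3 bears the fluoromethyl group. Two bonds form, C6-C3 and C1-C8. The product is a five-membered ring of C1, N4, C6, C3 and C8, with a double bond between C3 and C8 and now a single bond between C6 and N4.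

Now follow the forecaster's thinking. The forecaster reasoned that partner A would be a high-lying, electron-rich dipole. It reasoned that the largest orbital coefficient would sit on the bare methylene C1. The forecaster thought the fluoromethyl group would polarize the triple bond and leave C8 the more electrophilic end. Both effects should point the same way. The forecaster expected C1-C8 to be the shorter forming bond at the transition state and C6-C3 the longer one. It reasoned that the free energy cost would come chiefly from bringing two molecules together and freezing their motions. That reasoning should lead to one figure for the barrier and one length for each forming bond. The forecaster pictured a transition state early on the path. It reasoned that a strongly exergonic ring closure would demand little bond formation before the saddle point.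

Let us now turn to the calculation and take the questions in the order a chemist would ask them: what kind of path, how high, how long, how far. The path runs in one stage, and the saddle point on it has a single imaginary frequency of 243i cm-1.

Before any energy, we need to agree on what the word means: unless something else is named, an energy here is a free energy (low modes after Grimme, 1 atm) at ωB97M-V/def2-TZVP on geometries from B3LYP-D3(BJ)/def2-SVP in the gas phase and a barrier is counted from the separated molecules.

How high is the pass, then? The calculation arrives at a 12.7 kcal/mol barrier above the separated molecules, in free energy (low modes after Grimme, 1 atm) at ωB97M-V/def2-TZVP//B3LYP-D3(BJ)/def2-SVP in the gas phase. The blind forecast of 18.0 kcal/mol for the barrier in free energy (low modes after Grimme, 1 atm) above the separated molecules at ωB97M-V/def2-TZVP//B3LYP-D3(BJ)/def2-SVP in the gas phase proved 5.3 kcal/mol too high.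

Part of the story lies in what each partner pays to take on its shape at the pass. The electronic distortion energy of partner A at B3LYP-D3(BJ)/def2-SVP in the gas phase, 4.9 kcal/mol, and that of partner B, 5.5 kcal/mol, are about the same. Next comes an electronic interaction energy of -15.2 kcal/mol between the two distorted partners at the transition state at B3LYP-D3(BJ)/def2-SVP in the gas phase. For the whole step, from the two partners to the ring, the calculation has a reaction energy of -70.0 kcal/mol between the separate, relaxed molecules of the two sides, in free energy (low modes after Grimme, 1 atm) at ωB97M-V/def2-TZVP//B3LYP-D3(BJ)/def2-SVP in the gas phase.

Take the two forming bonds now, one at a time. The optimised saddle point has a C6-C3 distance of 2.64 Å at the transition state. The forecast of 2.50 Å for C6-C3 proved 0.14 Å too short, which counts as a hit.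

For the other forming bond, the same structure has a C1-C8 distance of 2.46 Å. The forecast of 2.25 Å for C1-C8 proved 0.21 Å too short.

For scale, look at the finished ring, where the path ends with a C6-C3 distance of 1.52 Å at the product end of the path and a C1-C8 distance of 1.50 Å.

How far have the bonds come at the pass? To answer that we need one more convention: the bond orders are of Wiberg's kind, in the IAO basis and the charges are IAO charges, at B3LYP-D3(BJ)/def2-SVP. The two forming bonds carry a bond order of 0.16 for C6-C3 at the transition state and a bond order of 0.22 for C1-C8. The bonds inherited from the partners stand at a bond order of 1.34 for C6-N4, a bond order of 1.33 for C1-N4 and a bond order of 2.64 for C3-C8. C6-C3 has covered 14% of the way to its product bond order, and C1-C8 has covered 18% of the way to its product bond order. On average the two forming bonds stand at 16% of their change in bond order. The calculation also assigns a synchronicity of 0.86 at the transition state.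

Charge can be followed from one molecule to the other in the same way. Partner A has given up 0.16 e of charge at the transition state, and partner B has taken up 0.16 e of charge at the transition state.

The blind forecast that the transition state would be early holds: this is an early transition state.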